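The groups on and next to the reacting atoms can all be read from the reaction as drawn: `CC[C:2](=[O:4])/[C:7](Cl)=[C:6](/C)[O:1][Si:9](C)(C)C>>CC/[C:2]([O:4][Si:9](C)(C)C)=[C:7](\Cl)[C:6](C)=[O:1]`. The step drawn here, read from left to right, is a 1,5-shift of a silyl group between the two oxygens of a silyl enol ether of a 1,3-dicarbonyl compound. The reactant is an open chain without a ring, and its reacting atoms run in the sequence O4, C2, C7, C6, O1, with Si9 attached to the O1 end. C2 is a carbonyl carbon: it carries O4 through a double bond, an ethyl group, and C7. C7 bears a chlorine atom and no hydrogen, and it is joined to C6 by a double bond. C6 carries a methyl group and O1. Si9 bears three methyl groups and has O1 as its fourth neighbour. As drawn, C2 and O1 stand on the same side of the C7-C6 double bond, with the chlorine atom and the methyl group on C6 on the opposite side. One bond forms and one breaks: the O4-Si9 bond forms and the O1-Si9 bond breaks. In the same step, C2-C7 rises to a double bond and C6-O1 rises to a double bond, whereas O4-C2 drops to a single bond and C7-C6 drops to a single bond. The three methyl groups remain on Si9 and the chlorine atom remains on C7. In the product, `CC/[C:2]([O:4][Si:9](C)(C)C)=[C:7](\Cl)[C:6](C)=[O:1]`, the trimethylsilyl group is new on O4, and C6 is now the carbonyl carbon. The new C2-C7 double bond is drawn with O4 and C6 on the same side. Counted from the reactant at its lowest located minimum: electronic energies, gas phase, geometries from B3LYP-D3(BJ)/def2-SVP throughout. 10.1 kcal/mol at B3LYP/def2-SVP, 9.8 kcal/mol at B3LYP-D3(BJ)/def2-SVP: this step's barrier moves by -0.3 kcal/mol between the two. For that change the class's median is -0.3 kcal/mol over 49 steps computed alike; eight of ten lie between -0.8 kcal/mol and +0.5 kcal/mol; this step lies inside that span. Between B3LYP/def2-SVP and B3LYP-D3(BJ)/def2-SVP the class's median move is small, -0.3 kcal/mol: on a next step of this class computed alike it is the allowance that counts: 0.8 kcal/mol around the barrier at B3LYP/def2-SVP with the median added, as in eight of ten or more of these steps. Tried on this step: 9.8 kcal/mol expected, 9.8 kcal/mol found at B3LYP-D3(BJ)/def2-SVP: off by 0.0 kcal/mol, inside the allowance.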